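`N#C[C:8](C#N)=[CH:2][CH2:9][N:3]=[N+:1]=[N-:6]>>N#C[C:8](C#N)([CH:2]=[CH2:9])[N:6]=[N+:1]=[N-:3]`

`c1ccc([C:8](c2ccccn2)=[CH:2][CH2:9][N:3]=[N+:1]=[N-:6])nc1>>c1ccc([C:8](c2ccccn2)([N:6]=[N+:1]=[N-:3])[CH:2]=[CH2:9])nc1`

As drawn, from left to right, either reaction is a [3,3]-sigmatropic shift of an allylic azide (Winstein rearrangement).

What stays the same in the cyano member and the 2-pyridyl member is the reacting frame: a three-carbon chain, C8, C2 and C9, with a double bond between C8 and C2, and an azide of three nitrogens in a row, N3, N1 and N6, attached through N3 to the methylene carbon C9. C2 carries one hydrogen, and C8 carries none. In both reactions the terminal nitrogen N6 bonds to C8: N6-C8 forms and N3-C9 breaks. In the same step C2-C8 drops to a single bond and C9-C2 rises to a double bond. The three nitrogens remain one unbroken chain with N1 at its centre, now attached to carbon through its other end. The one thing changed is the pair of substituents on C8. The cyano member has two cyano groups there, each bonded to C8 through its carbon. The 2-pyridyl member has two 2-pyridyl groups there, each a six-membered ring bonded to C8 through the ring carbon next to the ring nitrogen. C8 is an atom that gains a bond in the reaction, and these groups stand directly on it. The products are again allylic azides: C8 bears the azide through N6, its two substituents and a vinyl group made of C2 and C9, with C9 as the methylene end.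

The geometries come from B3LYP-D3(BJ)/def2-SVP for both kinds of energy, the harmonic frequencies from the same level; which barrier is the lower is said only for gaps over 1.0 kcal/mol; the zero of both barriers is the reactant at its lowest located minimum; all barriers here come from one level, B3LYP-D3(BJ)/def2-SVP, in the gas phase; a free energy here means 298.15 K and an ideal gas at 1 atm for every molecule.

In electronic energy the barrier is 32.3 kcal/mol for the cyano member and 26.9 kcal/mol for the 2-pyridyl member: the two lie 5.4 kcal/mol apart, and the 2-pyridyl member has the lower barrier.

The barriers in free energy are 32.3 kcal/mol for the cyano member and 26.7 kcal/mol for the 2-pyridyl member; the gap is 5.6 kcal/mol, and the lower barrier is the 2-pyridyl member's.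

The cyano member's barrier moves by 0.0 kcal/mol from electronic energy to free energy, the 2-pyridyl member's by -0.2 kcal/mol; the 2-pyridyl member's barrier less the cyano member's makes a gap of -5.4 kcal/mol before the change and of -5.6 kcal/mol after, a move of 0.2 kcal/mol.

For the 106 pairs counted in this class, which 82 reactions make up, barriers move by 0.1 kcal/mol in the median, gaps by 0.3 kcal/mol, each taken without its sign; in eight of ten pairs the gap moves by 0.6 kcal/mol at most; among the 92 pairs with a called gap in electronic energy the order is the same in free energy for 87, the other way round for none and too close to call for 5; this pair is one of those counted.

If a further pair of this class is in question, the gap in free energy is usually found within 0.6 kcal/mol of the gap in electronic energy; a barrier by itself moves by 0.1 kcal/mol in the median, no further than a gap (0.3 kcal/mol); what is counted is how the change of the kind of energy carries through a pair, not the error of the harmonic treatment.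

This pair's own move of the gap, 0.2 kcal/mol, lies within the 0.6 kcal/mol of eight in ten; and the order stands: the lower barrier is the 2-pyridyl member's in electronic energy and in free energy.

How often such an estimate holds was counted on some computed cases of the class; for further cases it may hold less often.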